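How high is the barrier of this step, and how much does that number depend on the level of theory?

Let us start from the drawing: `COC(OC)[C@@H:2]1[CH2:5][CH:1]=[N:3]1>>COC(OC)/[CH:2]=[N:3]/[CH:1]=[CH2:5]`. The reactant is a four-membered ring with one nitrogen in it. C2 carries the dimethoxymethyl group, a carbon with two methoxy groups on it, and C2 is bonded to N3 and to C5. C5 is the ring methylene. C1 carries one hydrogen and a double bond to N3. On the right the ring is gone and an open chain runs from C2 through N3 and C1 to C5, with the dimethoxymethyl group still on C2 and C5 as a methylene end. C5-C2 breaks, N3-C2 rises to a double bond, C5-C1 rises to a double bond, and C1-N3 drops to a single bond. As drawn, from left to right, this step is a four-electron ring opening of a 1-azetine.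

The saddle point and the minima on both sides were optimised at B3LYP-D3(BJ)/def2-SVP, and every other level here is a single point on those structures. That leaves two questions. How high is the saddle point above the reactant at each level? And what does each level say of the two ends of the step?

For the energies, barriers are counted from the reactant at its lowest located minimum; unless something else is named they are given in electronic energy, in the gas phase, at B3LYP-D3(BJ)/def2-SVP. On the optimised structures the calculation has a 33.8 kcal/mol barrier in electronic energy above the reactant at its lowest located minimum at B3LYP-D3(BJ)/def2-SVP in the gas phase. Keeping the basis set and changing the functional leads to a 36.9 kcal/mol barrier in electronic energy above the reactant at its lowest located minimum at PBE0-D3(BJ)/def2-SVP//B3LYP-D3(BJ)/def2-SVP in the gas phase. Next in line is a 36.0 kcal/mol barrier in electronic energy above the reactant at its lowest located minimum at M06-2X/6-311+G(d,p)//B3LYP-D3(BJ)/def2-SVP in the gas phase. The remaining functional appears with two basis sets, and the first of them brings a 37.1 kcal/mol barrier in electronic energy above the reactant at its lowest located minimum at ωB97X-D/6-311+G(d,p)//B3LYP-D3(BJ)/def2-SVP in the gas phase. The second brings a 36.9 kcal/mol barrier in electronic energy above the reactant at its lowest located minimum at ωB97X-D/def2-TZVP//B3LYP-D3(BJ)/def2-SVP in the gas phase.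

Now the two ends of the step, the ring and the open chain. The level of the optimisation gives a reaction energy in electronic energy between the separate, relaxed molecules of the two sides at B3LYP-D3(BJ)/def2-SVP in the gas phase that comes to -7.0 kcal/mol. Next comes a reaction energy in electronic energy between the separate, relaxed molecules of the two sides at PBE0-D3(BJ)/def2-SVP//B3LYP-D3(BJ)/def2-SVP in the gas phase that comes to -1.3 kcal/mol. The single point after that has a reaction energy in electronic energy between the separate, relaxed molecules of the two sides at M06-2X/6-311+G(d,p)//B3LYP-D3(BJ)/def2-SVP in the gas phase that comes to -3.4 kcal/mol. The remaining two are a reaction energy in electronic energy between the separate, relaxed molecules of the two sides at ωB97X-D/6-311+G(d,p)//B3LYP-D3(BJ)/def2-SVP in the gas phase that comes to -2.4 kcal/mol and a reaction energy in electronic energy between the separate, relaxed molecules of the two sides at ωB97X-D/def2-TZVP//B3LYP-D3(BJ)/def2-SVP in the gas phase that comes to -3.2 kcal/mol.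

What separates each barrier from the one at the level of the optimisation? Taking the single points in the same order, in electronic energy in the gas phase, the change from B3LYP-D3(BJ)/def2-SVP to PBE0-D3(BJ)/def2-SVP//B3LYP-D3(BJ)/def2-SVP raises the barrier, counted from the reactant at its lowest located minimum, by 3.1 kcal/mol. Next, in electronic energy in the gas phase, the change from B3LYP-D3(BJ)/def2-SVP to M06-2X/6-311+G(d,p)//B3LYP-D3(BJ)/def2-SVP raises the barrier, counted from the reactant at its lowest located minimum, by 2.2 kcal/mol. For the third single point, in electronic energy in the gas phase, the change from B3LYP-D3(BJ)/def2-SVP to ωB97X-D/6-311+G(d,p)//B3LYP-D3(BJ)/def2-SVP raises the barrier, counted from the reactant at its lowest located minimum, by 3.3 kcal/mol. And for the fourth, in electronic energy in the gas phase, the change from B3LYP-D3(BJ)/def2-SVP to ωB97X-D/def2-TZVP//B3LYP-D3(BJ)/def2-SVP raises the barrier, counted from the reactant at its lowest located minimum, by 3.1 kcal/mol.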